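Look at the drawing with me: `COC(=O)[N:3]=[N+:7]=[N-:9].c1cc(C[C:1]#[CH:2])co1>>COC(=O)[n:3]1[n:7][n:9][cH:2][c:1]1Cc1ccoc1`. The forecaster's first thought was that the ester group on N3 should pull electron density out of the azide and leave N9 electron-poor. What does the other structure bring? The forecaster judged the alkyne essentially unactivated. It reasoned that the methylene spacer would insulate the triple bond from the furan ring. An electron-poor dipole meeting a plain alkyne should give a mediocre frontier orbital match. Two molecules becoming one should also lose translational and rotational freedom, and that penalty would come on top of the electronic cost. The forecaster mistakenly concluded that both costs would go into the free energy barrier above the encounter complex, though most of that freedom is already lost in forming the complex.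

Now try the geometry yourself. Which contact should be the tighter one? The forecaster reasoned that N9-C2 would be the shorter contact at the transition state. It argued that N9 would be the less encumbered end of the dipole and that C2 would be the more accessible alkyne carbon. N3-C1 should stay longer, with the ester group and the furylmethyl arm expected to restrain it. Both bonds should still be short of their final lengths at the saddle point. The forecaster pictured the alkyne as moderately bent and the transition state as central on the path.

Now for the calculation. The step drawn here, read from left to right, is a 1,3-dipolar cycloaddition of an azide to an alkyne. Partner A is `COC(=O)[N:3]=[N+:7]=[N-:9]`, which bears N3, N7 and N9, and partner B is `[CH:2]#[C:1]Cc1ccoc1`, which bears C1 and C2. Along the path the bonds change in one stage.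

What does the saddle point look like? The optimised structure carries a single imaginary frequency of 382i cm-1. How far apart are the reacting atoms there? Take N3 and C1: the calculation has N3-C1 measuring 2.27 Å at the transition state, and the forecast of 2.30 Å for N3-C1 turned out 0.03 Å too long, which counts as a hit. At the opposite end of the dipole, the saddle point shows N9-C2 measuring 2.11 Å. The forecast of 2.15 Å for N9-C2 turned out 0.04 Å too long, which counts as a hit.

Next, the orbitals of the separate partners. Partner B offers the HOMO of partner B at -6.4 eV at B3LYP-D3(BJ)/def2-SVP, and partner A offers the LUMO of partner A at -1.5 eV at B3LYP-D3(BJ)/def2-SVP. For the two possible pairings, the gap from the HOMO of partner B to the LUMO of partner A at B3LYP-D3(BJ)/def2-SVP, 4.9 eV, is smaller than the gap from the HOMO of partner A to the LUMO of partner B at B3LYP-D3(BJ)/def2-SVP, 8.3 eV.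

What have the bonds done at the saddle point? Charges are IAO charges and bond orders are Wiberg bond orders in the IAO basis, at B3LYP-D3(BJ)/def2-SVP. The two forming bonds stand at an N3-C1 bond order of 0.23 at the transition state and an N9-C2 bond order of 0.34. Inside the two partners you find an N3-N7 bond order of 1.37, an N7-N9 bond order of 2.16 and a C1-C2 bond order of 2.52. Now ask how much of the journey that represents. N3-C1 has covered 19% of the way to its product bond order, and N9-C2 has covered 26% of the way to its product bond order. The two forming bonds have made 23% of their change in bond order on average, with a synchronicity of 0.86 at the transition state. As to where the saddle point sits on the path, the blind forecast that the transition state would be central does not hold: the saddle point is early.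

What does it cost to reach this shape? What follows is free energy (low modes after Grimme, 1 atm) at ωB97M-V/def2-TZVP on geometries from B3LYP-D3(BJ)/def2-SVP in the gas phase, with each barrier counted from the complex of the two partners, wherever nothing else is named. On the price of the new shapes, the electronic distortion energy of partner B at B3LYP-D3(BJ)/def2-SVP in the gas phase, 7.6 kcal/mol, is smaller than that of partner A, 22.1 kcal/mol. Against that stands an electronic interaction energy of -19.0 kcal/mol between the two distorted partners at the transition state at B3LYP-D3(BJ)/def2-SVP in the gas phase. What about a surrounding medium? The barrier, counted from the separated molecules, rises by 2.3 kcal/mol on the way from the gas phase into the SMD (solvation model based on density) continuum model of acetonitrile, at B3LYP-D3(BJ)/def2-SVP, in electronic energy.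

Where does the path end? The five-membered ring of the product has N3-C1 measuring 1.38 Å at the product end of the path and N9-C2 measuring 1.37 Å. The step as a whole carries a -56.0 kcal/mol reaction energy in free energy (low modes after Grimme, 1 atm) between the minima at the two ends of the path at ωB97M-V/def2-TZVP//B3LYP-D3(BJ)/def2-SVP in the gas phase.

And how high is the climb from the complex? With the saddle point and the minima on both sides kept as optimised at B3LYP-D3(BJ)/def2-SVP, the barrier in free energy (low modes after Grimme, 1 atm) above the complex of the two partners in the gas phase comes to 20.7 kcal/mol at B3LYP-D3(BJ)/def2-SVP, 18.6 kcal/mol at B3LYP/6-31G(d), 24.9 kcal/mol at M06-2X/6-31G(d), 25.8 kcal/mol at ωB97X-D/6-311+G(d,p) and 25.6 kcal/mol at ωB97M-V/def2-TZVP. The blind forecast of 29.0 kcal/mol for the barrier in free energy (low modes after Grimme, 1 atm) above the complex of the two partners at ωB97M-V/def2-TZVP//B3LYP-D3(BJ)/def2-SVP in the gas phase turned out 3.4 kcal/mol too high.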